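Put yourself in the forecaster's seat, with nothing but two drawings. The forecaster thought at once of an amino group moving house within one molecule. Here is the starting structure with its labels, `C[C:1](C)=[N:6][NH:7][CH2:5][NH2:4]`, and here is where it ends, `C[C:1](C)(/[N:6]=[NH+:7]\[CH2-:5])[NH2:4]`.

What can you read off the drawings yourself? N4 is the nitrogen of the amino group, and at the start it is bonded to the methylene carbon C5. In the product it sits on C1, the carbon that carries the two methyl groups. So C1-N4 forms and C5-N4 breaks. Count the atoms involved: C1, N6, N7, C5 and N4 make a ring of five at the transition state. The product is drawn with a formal negative charge on C5 and a formal positive charge on N7.

Now the reasoning. The forecaster reasoned that a product with separated charges should lie above the neutral starting structure in energy. It reasoned that such a climb should push the transition state toward the product side. The forecaster argued that the new bond at C1 would have to be largely in place before C5 could bear its negative charge. It therefore expected a fairly short forming bond, and it expected a breaking bond stretched only moderately. On the height, the forecaster judged the amino nitrogen to be a poor leaving group. It also thought, mistakenly, that the carbanion left on C5 would have little to stabilise it (in fact that charge sits beside the positive N7 and is delocalised onto N6). From this it expected a barrier made of the reaction energy plus a further cost of the rearrangement itself.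

Then to the calculation, geometry first. Where do the two bonds stand at the saddle point? The calculation gives 1.54 Å for C1-N4 and 1.92 Å for C5-N4 at the transition state. For reference, the calculation gives a C1-N4 distance of 1.48 Å at the product end of the path and a C5-N4 distance of 1.46 Å at the reactant end of the path.

How far has each bond changed? A word on terms: charges are IAO charges and bond orders are Wiberg bond orders in the IAO basis, at B3LYP-D3(BJ)/def2-SVP. By that count, C1-N4 has covered 90% of the way to its product bond order at the transition state, and C5-N4 has covered 53% of the way to its product bond order. As for the sequence, along the path C1-N4 changes before C5-N4. What moves in the imaginary mode? The calculation finds a single imaginary frequency of 400i cm-1, and C5-N4 makes up 93% of the stretching of the two forming and breaking bonds in the imaginary mode.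

Now you need energies, and with them a convention: unless something else is named, an energy here is an electronic energy at ωB97M-V/def2-TZVP on geometries from B3LYP-D3(BJ)/def2-SVP in the gas phase, and a barrier is counted from the minimum at the reactant end of the path. The calculation gives a reaction energy of 28.2 kcal/mol in electronic energy between the minima at the two ends of the path at ωB97M-V/def2-TZVP//B3LYP-D3(BJ)/def2-SVP in the gas phase. The climb to the saddle point comes out as a barrier of 56.7 kcal/mol in electronic energy above the minimum at the reactant end of the path at ωB97M-V/def2-TZVP//B3LYP-D3(BJ)/def2-SVP in the gas phase.

That leaves the guesses, one at a time. On the place of the saddle point along the path: the blind forecast that the transition state would be late holds: the saddle point is late. On the bond being made: the blind forecast of 1.72 Å for C1-N4 at the transition state came out 0.18 Å too long. On the bond being given up: the forecast of 1.98 Å for C5-N4 came out 0.06 Å too long, which counts as a hit. And on the height: the blind forecast of 47.0 kcal/mol for the barrier in electronic energy above the minimum at the reactant end of the path at ωB97M-V/def2-TZVP//B3LYP-D3(BJ)/def2-SVP in the gas phase came out 9.7 kcal/mol too low.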